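The forecaster thought first of a swap: in `C[NH:9][C@H:3](C)[CH2:5][O:6]C` the methoxy oxygen O6 and the methylamino nitrogen N9 sit on neighbouring carbons, and in `C[NH:9][CH2:5][C@H:3](C)[O:6]C` each has moved to the other carbon. C5-O6 and C3-N9 break, C5-N9 and C3-O6 form. The carbon-carbon link between C3 and C5 is drawn the same on both sides. The reacting atoms C3, C5, O6 and N9 make a ring of four at the transition state.

How high would the barrier be? The forecaster pictured both heteroatoms bridging both carbons at once. It reasoned that such an arrangement is awkward for the orbitals involved. The forecaster argued that the reactant carries no charge separation that could push the exchange along, so it expected a barrier beyond thermal reach.

Where on the path would the saddle point lie? The forecaster reasoned that the two isomers should be close in energy. It expected a central transition state, and it expected both forming bonds to be stretched to a like degree. The forecaster thought that C3-O6 should stand about midway to its final value, and that C5-N9 should be somewhat longer still.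

What does the ring look like once it is optimised? The nitrogen comes first. The saddle point has C5-N9 at 1.58 Å at the transition state, set against C5-N9 at 1.45 Å at the product end of the path. The blind forecast of 2.12 Å for C5-N9 at the transition state was 0.54 Å too long.

The old bond of the nitrogen is the next to ask about. The optimised structures show C3-N9 at 1.46 Å at the reactant end of the path and then C3-N9 at 1.62 Å at the transition state.

Now the oxygen. The calculation finds C3-O6 at 2.35 Å, while the finished bond has C3-O6 at 1.42 Å at the product end of the path. For this distance, the blind forecast of 2.05 Å for C3-O6 at the transition state was 0.30 Å too short. On the other side of the oxygen, C3-O6 at the transition state, 2.35 Å, and C5-O6, 2.34 Å, are about the same.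

What do the electrons say about these four contacts? A word on the measures: the bond orders are of Wiberg's kind, in the IAO basis and the charges are IAO charges. For the two forming bonds, the bond order of C3-O6 at the transition state, 0.10, is smaller than that of C5-N9, 0.77. For the two breaking bonds, the bond order of C5-O6 at the transition state, 0.11, is smaller than that of C3-N9, 0.73. The oxygen itself goes from O6 with a charge of -0.39 e at the reactant end of the path to O6 with a charge of -0.74 e at the transition state. The nitrogen goes from N9 with a charge of -0.40 e at the reactant end of the path to N9 with a charge of -0.21 e at the transition state.

How far has each bond come? C5-O6 stands at 91% of its change in bond order, and C5-N9 stands at 75% of its change in bond order. C3-N9 stands at 28% of its change in bond order, and C3-O6 stands at 8% of its change in bond order. The spread among them is expressed by a synchronicity of 0.57 at the transition state. Along the path the bonds change in one stage.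

And the position of the saddle point on the path? The four forming and breaking bonds have made 51% of their change in bond order on average at the transition state. The blind forecast that the transition state would be central holds: the transition state is central.

There remains the energy. As a convention, energies are given in electronic energy at B3LYP-D3(BJ)/def2-SVP in the gas phase, unless something else is named, and a barrier is counted from the minimum at the reactant end of the path. The two isomers are separated by a reaction energy of -1.0 kcal/mol in electronic energy between the minima at the two ends of the path at B3LYP-D3(BJ)/def2-SVP in the gas phase. Single points on the same geometries yield a barrier of 80.8 kcal/mol in electronic energy above the minimum at the reactant end of the path at M06-2X/def2-TZVP//B3LYP-D3(BJ)/def2-SVP in the gas phase. A second functional returns a barrier of 79.8 kcal/mol in electronic energy above the minimum at the reactant end of the path at ωB97M-V/def2-TZVP//B3LYP-D3(BJ)/def2-SVP in the gas phase. The climb to the four-membered saddle point comes out as a barrier of 80.9 kcal/mol in electronic energy above the minimum at the reactant end of the path at B3LYP-D3(BJ)/def2-SVP in the gas phase. The blind forecast of 62.0 kcal/mol for the barrier in electronic energy above the minimum at the reactant end of the path at B3LYP-D3(BJ)/def2-SVP in the gas phase was 18.9 kcal/mol too low.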